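`C[C@@:5](N)([CH2:8]O)[CH2:2][O:9]O`

How far apart do two calculations on one set of geometries put the barrier of this step, and what do I allow for on a next step of its kind?

The bonds to be made and broken lie among C2, C5, C8 and O9, the labelled atoms of `C[C@@:5](N)([CH2:8]O)[CH2:2][O:9]O>>C[C@:5](N)([O:9]O)[CH2:2][CH2:8]O`. The steps classed with this one are steps that start from one molecule, taken from two public data sets and computed anew; they share one pattern of bonds with it: a carbon-carbon bond forms, a carbon-oxygen bond forms, a carbon-carbon bond breaks and a carbon-oxygen bond breaks. Of a structure only the changing bonds, and which of them have an atom in common, decide on membership; 10 non-hydrogen atoms is the largest member's size.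

Start with the reactant. It is an open chain that holds an amino group, a hydroxyl group and a hydroperoxide group. C5 is a quaternary carbon: it bears a methyl group, the amino group, C8 and C2. C8 is a methylene carbon that bears the hydroxyl group. C2 is a methylene carbon as well, and it bears O9; O9 bears the second oxygen of the hydroperoxide group, which carries the hydrogen. Now the changes. C5-C8 breaks and C2-O9 breaks; C2-C8 forms and C5-O9 forms. Each bond that breaks shares one atom with each bond that forms. At the saddle point the reacting atoms form a ring of four atoms: C2, C5, C8 and O9. The product has the hydroperoxide group on C5 through O9, beside the amino group, and a hydroxyethyl chain on C5 that runs through C2 and C8.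

On geometries from B3LYP-D3(BJ)/def2-SVP throughout: electronic energies in the gas phase, with barriers from the minimum at the reactant end of the path. This step's barrier is 81.5 kcal/mol at B3LYP-D3(BJ)/def2-SVP and 84.2 kcal/mol at ωB97M-V/def2-TZVP: it moves by +2.7 kcal/mol. In its class, 95 steps computed alike, the same change comes to +4.9 kcal/mol in the median and to between +1.5 kcal/mol and +8.1 kcal/mol in eight of ten: this step lies inside that span. The barrier at ωB97M-V/def2-TZVP of a next step computed alike is estimated by its barrier at B3LYP-D3(BJ)/def2-SVP with the class's median added, give or take 3.4 kcal/mol: in the class itself that held for eight of ten or more of the steps. With nothing added this step's barrier at B3LYP-D3(BJ)/def2-SVP lies 2.7 kcal/mol from the one at ωB97M-V/def2-TZVP; the class's median brings it to 86.4 kcal/mol, which is 2.2 kcal/mol off: within the allowance. This step is itself among the 95 steps counted.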